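`O=[C:6]=[CH:8]Cl.CCC[CH:5]=[O:9]>>CCC[C@@H:5]1[C@H:8](Cl)[C:6](=O)[O:9]1`

`O=[C:6]=[CH:8]Cl.Fc1cc(F)cc([CH:5]=[O:9])c1>>O=[C:6]1[C@@H:8](Cl)[C@@H:5](c2cc(F)cc(F)c2)[O:9]1`

Each of the two reactions drawn here, read from left to right, is a [2+2] cycloaddition of a ketene with a carbonyl compound to a beta-lactone.

The single change between the two structures is the group on C5: the propyl member has a straight three-carbon chain there, and the 3,5-difluorophenyl member has a benzene ring with a fluorine at positions three and five, counted from the ring carbon bonded to C5. That group sits directly on an atom that gains a bond. Both members use the same ketene, chloroketene. In it, C6 is the central carbon, double-bonded to its own oxygen and to C8, and C8 carries the chlorine and one hydrogen. The other partner is an aldehyde: butanal in the propyl member, 3,5-difluorobenzaldehyde in the 3,5-difluorophenyl member. In each aldehyde, C5 carries one hydrogen and is double-bonded to O9. Two bonds form in both reactions, C8-C5 and C6-O9. C8-C6 drops to a single bond, and C5-O9 drops to a single bond. Each product is a beta-lactone, a four-membered ring holding one oxygen. There, C5 bears the changed group and one hydrogen, C8 bears the chlorine and one hydrogen, and C6 keeps its carbonyl oxygen. Both C5 and C8 are drawn as stereocentres.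

Which barrier is the lower is said only for gaps over 1.0 kcal/mol; no structure is optimised anew for either level: the geometries are those of B3LYP-D3(BJ)/def2-SVP; all barriers here are electronic energies in the gas phase; for either member a barrier is the height above the separated molecules.

At B3LYP-D3(BJ)/def2-SVP the barrier is 13.4 kcal/mol for the propyl member and 13.1 kcal/mol for the 3,5-difluorophenyl member; the gap, 0.3 kcal/mol, is too close to call.

The propyl member comes to a barrier of 17.4 kcal/mol at ωB97M-V/def2-TZVP, the 3,5-difluorophenyl member to one of 19.1 kcal/mol, a gap of 1.7 kcal/mol with the propyl member as the lower.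

The change from B3LYP-D3(BJ)/def2-SVP to ωB97M-V/def2-TZVP moves the propyl member's barrier by +4.0 kcal/mol and the 3,5-difluorophenyl member's by +6.0 kcal/mol: the gap (the 3,5-difluorophenyl member's barrier less the propyl member's) goes from -0.3 kcal/mol to +1.7 kcal/mol and so moves by 2.0 kcal/mol.

Taking the counted pairs of the class together, 461 pairs of 357 reactions, a gap moves by 0.7 kcal/mol in the median where a barrier moves by 4.7 kcal/mol (sizes alone), and by 1.5 kcal/mol or less in eight pairs of ten; the order that is called at B3LYP-D3(BJ)/def2-SVP, in 338 pairs, stands at ωB97M-V/def2-TZVP in 306, is turned round in 4 and is too close to call in 28; the count takes in this pair too.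

For a further pair of this class, the gap at B3LYP-D3(BJ)/def2-SVP stands for the gap at ωB97M-V/def2-TZVP, give or take 1.5 kcal/mol in eight cases of ten; a single barrier is another matter: its median move, 4.7 kcal/mol, is at least twice the gap's, 0.7 kcal/mol; the 1.5 kcal/mol comes from the spread of the gaps' moves and says nothing of the error of either level.

For this pair the gap's move is 2.0 kcal/mol: beyond the 1.5 kcal/mol that covers eight cases of ten; at B3LYP-D3(BJ)/def2-SVP the two are too close to call; at ωB97M-V/def2-TZVP the propyl member has the lower barrier.

How often such an estimate holds was counted on some computed cases of the class; for further cases it may hold less often.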